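`n1c(C[N:9]2CCc3c(C2)cccc3)oc(-c2ccccc2)n1.[CH3:7][Cl:8]`

Notes to self, on one methylation. N9 is a tertiary amine nitrogen carrying three carbons: two belong to its ring, the third is a methylene. That ring is six-membered and fused to a benzene ring. The methylene hangs on a five-membered ring of one oxygen, two nitrogens and two carbons, and that ring bears a phenyl group. C7 carries three hydrogens and Cl8.

Drawn out: `n1c(C[N:9]2CCc3c(C2)cccc3)oc(-c2ccccc2)n1.[CH3:7][Cl:8]>>c1ccc(-c2nnc(C[N@@+:9]3([CH3:7])CCc4ccccc4C3)o2)cc1.[Cl-:8]`

As drawn, the step is a substitution of halide by a tertiary amine.

N9-C7 forms and C7-Cl8 breaks. In the product N9 bears a positive formal charge and Cl8 is a chloride anion. How large is the barrier, then? And how many numbers can claim that name for one saddle point?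

Convention for these notes: barriers count from the separated molecules, as gas-phase electronic energy, if nothing else is said. Behind structures and energies stands a neural network potential, OrbMol v2.

The calculation gives this step a barrier of 25.5 kcal/mol, in electronic energy, above the separated molecules. The path began from a single initial conformer.

Now change the kind of energy. The treatment of low modes after Grimme gives each vibration an entropy between that of a harmonic oscillator and that of a free rotor, closer to the rotor the softer the vibration, while zero-point energy and enthalpy stay harmonic. With that treatment, in free energy (298 K and 1 atm, Grimme's treatment of low modes), the barrier counted from the separated molecules is 13.2 kcal/mol higher than in electronic energy. The computed figure for the step is a barrier of 38.7 kcal/mol, in free energy, above the separate molecules.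

Next question: where does the count begin? Two partners offer two zeros, the separated molecules or the pair held together on the reactant side. For the pair, the calculation shows a barrier of 29.8 kcal/mol, in electronic energy, above the two partners' complex. Counting from the complex of the two partners instead of the isolated molecules adds 4.3 kcal/mol to the electronic barrier. In free energy, the pair carries a barrier of 32.8 kcal/mol, in free energy, above the two partners' complex. The potential mimics ωB97M-V in def2-TZVPD.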